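As drawn, `CCO[C@H:2]1[CH:5]=[CH:7][CH:8]=[CH:1]1` is a five-membered carbon ring in which C2 is the only saturated ring atom. C2 carries the ethoxy oxygen and the hydrogen H2, and its two ring neighbours, C1 and C5, each belong to a double bond of the ring diene. In the product `CCO[C:2]1=[CH:5][CH:7]=[CH:8][CH2:1]1` the saturated position is C1, which now carries the former H2, while C2 has become a double-bond carbon that still bears the ethoxy group. Reading the two drawings against each other, H2-C2 breaks and H2-C1 forms. Around the ring, C2-C5 rises to a double bond and C5-C7 drops to a single bond, C7-C8 rises to a double bond and C8-C1 drops to a single bond. The hydrogen thus moves between two adjacent ring carbons, and the ethoxy group stays where it is.

The forecaster reasoned that the ring keeps H2 close to the neighbouring carbon, so that the hydrogen would simply bridge the two carbons on its way across. It expected the ethoxy oxygen to conjugate with the diene in the product, and it argued that this should make the step energetically favourable and the climb somewhat easier than in the unsubstituted ring. The forecaster also thought that the alkoxy group would loosen the neighbouring bond to H2. From the bridging arrangement it expected the two bonds to hydrogen to change together. The forecaster judged that the energy released would not shift the saddle point out of the middle of the path, so its guess was a central one. It expected no intermediate and no plateau, that is, a path in a single stage.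

Two conventions are needed to follow the path: the level is B3LYP-D3(BJ)/def2-SVP in the gas phase and the energies are given in electronic energy, unless something else is named; a barrier is counted from the minimum at the reactant end of the path; and bond orders are Wiberg bond orders in the IAO basis. What there is to look at on the way up is the position of H2 between its two carbons: at 25% of the stretch of the path in which the bonds change the electronic energy at B3LYP-D3(BJ)/def2-SVP in the gas phase is 14.3 kcal/mol above the minimum at the reactant end of the path, with H2-C1 at 1.63 Å (bond order 0.13), H2-C2 at 1.17 Å (0.72). The top of the path comes next, and there the calculation gives a 20.7 kcal/mol barrier in electronic energy above the minimum at the reactant end of the path at B3LYP-D3(BJ)/def2-SVP in the gas phase. A single-point evaluation on the same geometry yields a 21.9 kcal/mol barrier in electronic energy above the minimum at the reactant end of the path at ωB97M-V/def2-TZVP//B3LYP-D3(BJ)/def2-SVP in the gas phase. On the height of the climb, the blind forecast of 24.0 kcal/mol for the barrier in electronic energy above the minimum at the reactant end of the path at B3LYP-D3(BJ)/def2-SVP in the gas phase lies 3.3 kcal/mol over the calculated value. Where does this saddle point lie along the path? The transition state comes at 48% of the stretch of the path in which the bonds change. The blind forecast that the transition state would be central holds: judged by how far the bond changes have come, the transition state is central.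

The two bonds to hydrogen can each be located by a midpoint. H2-C2 reaches half of its change at 49% of the stretch of the path in which the bonds change, and H2-C1 reaches half of its change at 53% of that stretch. As to the sequence, the blind forecast that the two bonds would change together along the path is left without a verdict here. Concerning the form of the path as a whole, the forecast that the path would run in one stage holds: along the path the bonds change in one stage.

What remains is the product end, where the question is how H2 stands relative to its old and its new carbon, and where the energy lies relative to the starting minimum: at 95% of the stretch of the path in which the bonds change the electronic energy at B3LYP-D3(BJ)/def2-SVP in the gas phase is 1.7 kcal/mol below the minimum at the reactant end of the path, with H2-C1 at 1.13 Å (bond order 0.85), H2-C2 at 1.82 Å (0.05).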